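What is "the barrier" of this step, when one saddle point can be quoted as several different numbers?

Let us begin with what sits on the reacting atoms in `FC(F)(F)/[CH:8]=[CH:4]/[CH:3]=[CH2:9].c1cc(C[CH:6]=[O:7])ccn1>>FC(F)(F)[C@@H:8]1[CH:4]=[CH:3][CH2:9][O:7][C@@H:6]1Cc1ccncc1`. The trifluoromethyl group sits on C8, at one end of the chain that runs through C4 and C3 to C9, and C9 is a bare methylene end. C6 is the aldehyde carbon, double-bonded to O7, and it carries a methylene group joined to a pyridine ring. Two bonds form, C8-C6 and C9-O7, and they close a six-membered ring. C6-O7 drops to a single bond, C8-C4 drops to a single bond, C3-C9 drops to a single bond, and C4-C3 rises to a double bond.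

As drawn, from left to right, this step is a hetero-Diels-Alder reaction of a diene with a heterodienophile.

The forecaster reasoned that the trifluoromethyl group should make the diene a poor donor toward the carbonyl. An aldehyde with no activating group and no acid should offer no help, and the partners would have to reach the saddle point largely by distortion. On the energy of the whole step, the forecaster reasoned that two pi bonds would be traded for two sigma bonds. The strong carbonyl pi bond should reduce the gain, and lost conjugation at the trifluoromethyl-bearing alkene should reduce it further. The forecaster expected a downhill outcome all the same.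

Now for the calculation. The setting, unless another is named: electronic energy, ωB97M-V/def2-TZVP//B3LYP-D3(BJ)/def2-SVP, the gas phase, with a barrier measured from the separated molecules. The calculation gives a 22.3 kcal/mol barrier in electronic energy above the separated molecules at ωB97M-V/def2-TZVP//B3LYP-D3(BJ)/def2-SVP in the gas phase. The blind forecast of 33.0 kcal/mol for the barrier in electronic energy above the separated molecules at ωB97M-V/def2-TZVP//B3LYP-D3(BJ)/def2-SVP in the gas phase proved 10.7 kcal/mol too high.

Now keep the saddle point and change the kind of energy. With zero-point energy, the figure becomes a 24.9 kcal/mol barrier in electronic energy with zero-point energy above the separated molecules at ωB97M-V/def2-TZVP//B3LYP-D3(BJ)/def2-SVP in the gas phase. Enthalpy comes next, with a 23.7 kcal/mol barrier in enthalpy above the separated molecules at ωB97M-V/def2-TZVP//B3LYP-D3(BJ)/def2-SVP in the gas phase. Free energy follows, and the harmonic treatment gives a 39.7 kcal/mol barrier in free energy (harmonic, 1 atm) above the separated molecules at ωB97M-V/def2-TZVP//B3LYP-D3(BJ)/def2-SVP in the gas phase. At B3LYP-D3(BJ)/def2-SVP in the gas phase, free energy (harmonic, 1 atm) in place of electronic energy raises the barrier, counted from the separated molecules, by 17.4 kcal/mol. Treating the low modes after Grimme gives a 40.3 kcal/mol barrier in free energy (low modes after Grimme, 1 atm) above the separated molecules at ωB97M-V/def2-TZVP//B3LYP-D3(BJ)/def2-SVP in the gas phase.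

The standard state of a free energy for a dissolved species is the reference concentration at which that species is counted, a mole per litre. Moved to that footing, the harmonic treatment gives a 37.8 kcal/mol barrier in free energy (harmonic, 1 M) above the separated molecules at ωB97M-V/def2-TZVP//B3LYP-D3(BJ)/def2-SVP in the gas phase. The low-mode treatment on the same footing gives a 38.4 kcal/mol barrier in free energy (low modes after Grimme, 1 M) above the separated molecules at ωB97M-V/def2-TZVP//B3LYP-D3(BJ)/def2-SVP in the gas phase.

Now keep the geometries and change the level of theory. The barrier in electronic energy above the separated molecules in the gas phase, always with the saddle point and the minima on both sides as optimised at B3LYP-D3(BJ)/def2-SVP, comes to 15.0 kcal/mol at B3LYP-D3(BJ)/def2-SVP, 14.0 kcal/mol at B3LYP-D3(BJ)/6-31G(d), 18.6 kcal/mol at PBE0-D3(BJ)/def2-TZVP, 21.9 kcal/mol at ωB97X-D/6-311+G(d,p) and 22.3 kcal/mol at ωB97M-V/def2-TZVP. Against the geometry's own level, from B3LYP-D3(BJ)/def2-SVP to B3LYP-D3(BJ)/6-31G(d)//B3LYP-D3(BJ)/def2-SVP the barrier, counted from the separated molecules, moves by 1.0 kcal/mol: the two values count as about the same; both barriers are in electronic energy in the gas phase. Next, from B3LYP-D3(BJ)/def2-SVP to PBE0-D3(BJ)/def2-TZVP//B3LYP-D3(BJ)/def2-SVP the barrier, counted from the separated molecules, rises by 3.6 kcal/mol; both barriers are in electronic energy in the gas phase. Then, from B3LYP-D3(BJ)/def2-SVP to ωB97X-D/6-311+G(d,p)//B3LYP-D3(BJ)/def2-SVP the barrier, counted from the separated molecules, rises by 6.9 kcal/mol; both barriers are in electronic energy in the gas phase.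

That leaves the question of where the step leads. The step ends with a reaction energy that comes to -17.9 kcal/mol in electronic energy between the minima at the two ends of the path at ωB97M-V/def2-TZVP//B3LYP-D3(BJ)/def2-SVP in the gas phase. The same minima give a reaction energy that comes to -16.0 kcal/mol in electronic energy between the minima at the two ends of the path at B3LYP-D3(BJ)/def2-SVP in the gas phase. The separate molecules give a reaction energy that comes to -28.3 kcal/mol in electronic energy between the separate, relaxed molecules of the two sides at ωB97M-V/def2-TZVP//B3LYP-D3(BJ)/def2-SVP in the gas phase. The blind forecast of -20.0 kcal/mol for the reaction energy in electronic energy between the separate, relaxed molecules of the two sides at ωB97M-V/def2-TZVP//B3LYP-D3(BJ)/def2-SVP in the gas phase proved 8.3 kcal/mol too high.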